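`C[C@H:4]1O[CH-:8][NH+:2]=[N:1]1>>C[C:4]1=[N:1][NH:2][CH2:8]O1`

Of the ring's two nitrogens, the one that bears a hydrogen and the one that bears none, whose charge changes most on the way to the transition state?

As drawn, the starting material is a five-membered ring of one oxygen, two nitrogens and two carbons; one carbon holds a methyl group and a hydrogen, the other is written as a carbanion beside a positively charged nitrogen. The product ring has no formal charges. One hydrogen changes carbons: C4-H4 breaks and C8-H4 forms.

`C[C@H:4]1O[CH-:8][NH+:2]=[N:1]1` is the charged ring and `C[C:4]1=[N:1][NH:2][CH2:8]O1` is the neutral one.

Reactant end of the path, transition state, product end: in that order, the named atoms' IAO charges, at B3LYP-D3(BJ)/def2-SVP, in e: C8 0.08, 0.04, 0.05; H4 0.08, -0.02, 0.10; C4 0.20, 0.23, 0.30; N1 -0.44, -0.26, -0.25; N2 -0.05, -0.10, -0.30.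

N1 is the ring nitrogen that bears no hydrogen, joined to N2 on one side and to the methyl-bearing carbon C4 on the other, and on the way to the transition state N1 has become more positive by 0.18 e: the largest such shift among the named atoms. Signs left aside, there is less charge on the named atoms at the transition state than at the reactant end of the path or at the product end.

Bond by bond, the Wiberg order (IAO basis, at B3LYP-D3(BJ)/def2-SVP) at the reactant end of the path, the transition state, the product end: C8-H4 0.01, 0.39, 0.93; C4-H4 0.90, 0.46, 0.00; C8-N2 1.45, 1.22, 0.99; C4-N1 1.06, 1.35, 1.77.

Over the bonds that form or break (C8-H4 and C4-H4), and not over those that only change their order, the synchronicity at the transition state comes to 0.92; at 1 all of them would have gone through the same share of their change in bond order. C4-H4 is the bond from the methyl-bearing ring carbon to its one hydrogen, and N1 sits next to that bond, attached to C4. C4-H4 makes up 54% of the stretching of the two forming and breaking bonds in the transition state's imaginary mode (1417i cm-1): the largest share.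

For the hop of H4 from C4 to C8, the calculation gives a barrier in electronic energy above the minimum at the reactant end of the path at ωB97M-V/def2-TZVP//B3LYP-D3(BJ)/def2-SVP in the gas phase that comes to 31.2 kcal/mol.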